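I start with what is drawn. One molecule is `C[N-:9][N+:5]#[C:1]C(F)(F)F`. N9 carries a formal negative charge and a methyl group. N5 sits in the middle with a formal positive charge, joined to N9 on one side and by a triple bond to C1 on the other. C1 bears the trifluoromethyl group. The other molecule is `COCC[C:6]#[CH:3]`. C6 carries the methoxyethyl chain, and C3 carries a hydrogen. A triple bond joins C6 and C3. So each molecule offers two reactive ends, and I see two ways to pair them.

Here is one way: `C[N-:9][N+:5]#[C:1]C(F)(F)F.COCC[C:6]#[CH:3]>>COCC[c:6]1[n:9](C)[n:5][c:1](C(F)(F)F)[cH:3]1`. C1-C3 forms and N9-C6 forms. This is the substituted carbon at nitrogen path, and it ends in `COCCc1cc(C(F)(F)F)nn1C`. Here is the other way: `C[N-:9][N+:5]#[C:1]C(F)(F)F.COCC[C:6]#[CH:3]>>COCC[c:6]1[c:1](C(F)(F)F)[n:5][n:9](C)[cH:3]1`. C1-C6 forms and N9-C3 forms. This is the substituted carbon at carbon path, and it ends in `COCC[c:6]1[cH:3][n:9](C)[n:5][c:1]1C(F)(F)F`. Two bonds form on each path. Each product holds a five-membered ring of C1, N5, N9, C6 and C3. The names say where C6 goes: onto N9 in the one, onto C1 in the other.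

Which pairing should have the smaller barrier? The forecaster reasoned that C1 would be the more reactive end of the dipole. It reasoned that the alkyne would have its larger orbital coefficients on C3. The forecaster argued that orbital matching should pair C1 with C3 and leave N9 to bond with C6. It thought that the trifluoromethyl group on C1 would meet the chain on C6 on the other path, and that this approach would be the worse one. The forecaster expected that the substituted carbon at nitrogen path would have the lower barrier.

Unless the sentence names something else, read every energy as electronic energy at ωB97M-V/def2-TZVP on geometries from B3LYP-D3(BJ)/def2-SVP in the gas phase and every barrier as measured from the separated molecules. As to the two barriers, the blind forecast that the substituted carbon at nitrogen path would have the lower barrier does not hold: the barrier in electronic energy above the separated molecules at ωB97M-V/def2-TZVP//B3LYP-D3(BJ)/def2-SVP in the gas phase on the substituted carbon at nitrogen path, 10.2 kcal/mol, and that on the substituted carbon at carbon path, 9.8 kcal/mol, are about the same. The gap comes next. The barrier in electronic energy above the separated molecules at ωB97M-V/def2-TZVP//B3LYP-D3(BJ)/def2-SVP in the gas phase of the substituted carbon at carbon path and that of the substituted carbon at nitrogen path lie 0.4 kcal/mol apart, which counts as about the same. The substituted carbon at carbon path and the substituted carbon at nitrogen path lie too close to name a winner.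

Now I walk to each transition state. The reacting atoms form a ring of five atoms on both paths. Bond orders are Wiberg bond orders in the IAO basis, at B3LYP-D3(BJ)/def2-SVP. I take the substituted carbon at nitrogen path. How far has C1-C3 come? C1-C3 has covered 17% of the way to its product bond order at the transition state of the substituted carbon at nitrogen path. And N9-C6? N9-C6 has covered 11% of the way to its product bond order. The two forming bonds have made 14% of their change in bond order on average.

Then I cross to the substituted carbon at carbon path. How far has C1-C6 come? C1-C6 has covered 17% of the way to its product bond order at the transition state of the substituted carbon at carbon path. And N9-C3? N9-C3 has covered 14% of the way to its product bond order. C1-C6 and N9-C3 are about equally far along at the transition state of the substituted carbon at carbon path. The two forming bonds have made 16% of their change in bond order on average at the transition state of the substituted carbon at carbon path.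

Next I set the two transition states side by side. Where do they stand on the path? The transition state is early in both paths. How much of the change has each made? The mean share of their change in bond order that the two forming bonds have made at the transition state of the substituted carbon at nitrogen path, 14%, and that at the transition state of the substituted carbon at carbon path, 16%, are about the same. How evenly do the forming bonds share the work? The synchronicity at the transition state of the substituted carbon at nitrogen path, 0.79, is smaller than that at the transition state of the substituted carbon at carbon path, 0.91.

I turn to the products. The reaction energy in electronic energy between the separate, relaxed molecules of the two sides at ωB97M-V/def2-TZVP//B3LYP-D3(BJ)/def2-SVP in the gas phase on the substituted carbon at nitrogen path, -119.6 kcal/mol, is lower than that on the substituted carbon at carbon path, -118.1 kcal/mol. One last look at the barriers. The barrier in electronic energy above the separated molecules at B3LYP-D3(BJ)/def2-SVP in the gas phase on the substituted carbon at nitrogen path, 5.0 kcal/mol, and that on the substituted carbon at carbon path, 4.8 kcal/mol, are about the same.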